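Two bonds are at stake in `CN(C)C(=O)c1ccc[n:9]c1.C#C[CH2:5][Br:6]>>C#C[CH2:5][n+:9]1cccc(C(=O)N(C)C)c1.[Br-:6]`: N9-C5 forms and C5-Br6 breaks. As drawn, from left to right, this step is a Menshutkin-type alkylation of an azine at nitrogen by an alkyl halide.

N9 is the nitrogen of a six-membered ring, and the ring carbon two atoms away from it bears the dimethylamide group. C5 is the methylene carbon that links the alkyne to the bromine. The list of changing bonds ends with those two: the alkyne and the amide keep their bonds as drawn. Two neutral molecules go in, and a ring cation with its formal charge on N9 comes out beside a bromide anion.

Between these two ends lies one saddle point. How high is it? And is there one answer, or does the height depend on what is counted?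

A height needs a starting point and a kind of energy: barriers are counted from the separated molecules; unless something else is named they are given in electronic energy, in a conductor-like polarizable continuum model of acetonitrile, at ωB97M-V/def2-TZVP//B3LYP-D3(BJ)/ma-def2-SVP (with p functions on hydrogen); the geometries were optimised in that medium too. This saddle point carries a barrier of 16.1 kcal/mol in electronic energy above the separated molecules at ωB97M-V/def2-TZVP//B3LYP-D3(BJ)/ma-def2-SVP (with p functions on hydrogen) in a conductor-like polarizable continuum model of acetonitrile.

That figure is the bare electronic energy, so the next question concerns vibration. Zero-point energy is the vibrational energy that a molecule retains even at absolute zero. Once it is included, the step shows a barrier of 16.4 kcal/mol in electronic energy with zero-point energy above the separated molecules at ωB97M-V/def2-TZVP//B3LYP-D3(BJ)/ma-def2-SVP (with p functions on hydrogen) in a conductor-like polarizable continuum model of acetonitrile.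

Where does the saddle point stand once thermal terms enter? The enthalpy gives a barrier of 16.7 kcal/mol in enthalpy above the separated molecules at ωB97M-V/def2-TZVP//B3LYP-D3(BJ)/ma-def2-SVP (with p functions on hydrogen) in a conductor-like polarizable continuum model of acetonitrile. Going from electronic energy to enthalpy at B3LYP-D3(BJ)/ma-def2-SVP (with p functions on hydrogen) in a conductor-like polarizable continuum model of acetonitrile moves the barrier, counted from the separated molecules, by 0.6 kcal/mol, which counts as about the same.

Free energy is the next kind. What does it do to the figure? For this kind the step has a barrier of 27.2 kcal/mol in free energy (harmonic, 1 atm) above the separated molecules at ωB97M-V/def2-TZVP//B3LYP-D3(BJ)/ma-def2-SVP (with p functions on hydrogen) in a conductor-like polarizable continuum model of acetonitrile. Going from electronic energy to free energy (harmonic, 1 atm) at B3LYP-D3(BJ)/ma-def2-SVP (with p functions on hydrogen) in a conductor-like polarizable continuum model of acetonitrile raises the barrier, counted from the separated molecules, by 11.1 kcal/mol.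

Two choices are still open. Take the low modes first: the step then has a barrier of 28.9 kcal/mol in free energy (low modes after Grimme, 1 atm) above the separated molecules at ωB97M-V/def2-TZVP//B3LYP-D3(BJ)/ma-def2-SVP (with p functions on hydrogen) in a conductor-like polarizable continuum model of acetonitrile. Now the standard state, with the harmonic treatment again: here comes a barrier of 25.3 kcal/mol in free energy (harmonic, 1 M) above the separated molecules at ωB97M-V/def2-TZVP//B3LYP-D3(BJ)/ma-def2-SVP (with p functions on hydrogen) in a conductor-like polarizable continuum model of acetonitrile. Both choices at once give a barrier of 27.0 kcal/mol in free energy (low modes after Grimme, 1 M) above the separated molecules at ωB97M-V/def2-TZVP//B3LYP-D3(BJ)/ma-def2-SVP (with p functions on hydrogen) in a conductor-like polarizable continuum model of acetonitrile.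

All of these figures rest on one set of geometries. What do other levels make of those same structures? With the saddle point and the minima on both sides kept as optimised at B3LYP-D3(BJ)/ma-def2-SVP (with p functions on hydrogen), the barrier in electronic energy above the separated molecules in a conductor-like polarizable continuum model of acetonitrile comes to 8.2 kcal/mol at B3LYP-D3(BJ)/ma-def2-SVP (with p functions on hydrogen), 12.8 kcal/mol at PBE0-D3(BJ)/def2-TZVP, 16.2 kcal/mol at ωB97X-D/def2-TZVP and 16.1 kcal/mol at ωB97M-V/def2-TZVP.

Where does the step lead? The step has a reaction energy in electronic energy between the minima at the two ends of the path at ωB97M-V/def2-TZVP//B3LYP-D3(BJ)/ma-def2-SVP (with p functions on hydrogen) in a conductor-like polarizable continuum model of acetonitrile that comes to -17.8 kcal/mol. The path shows a reaction energy in electronic energy between the minima at the two ends of the path at B3LYP-D3(BJ)/ma-def2-SVP (with p functions on hydrogen) in a conductor-like polarizable continuum model of acetonitrile that comes to -20.5 kcal/mol.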